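`FC(F)(F)c1cccc(/[C:2]([CH:7]=[CH2:1])=[CH:9]/[CH:3]=[CH:6]\[CH3:4])c1>>FC(F)(F)c1cccc([C:2](=[CH:7]/[CH3:1])/[CH:9]=[CH:3]\[CH:6]=[CH2:4])c1`

`CCOC(=O)/[C:2]([CH:7]=[CH2:1])=[CH:9]/[CH:3]=[CH:6]\[CH3:4]>>CCOC(=O)[C:2](=[CH:7]/[CH3:1])/[CH:9]=[CH:3]\[CH:6]=[CH2:4]`

Each of the two reactions drawn here, read from left to right, is a [1,7]-sigmatropic hydrogen shift.

Note to self: the single change between the two structures is the group on C2. The 3-(trifluoromethyl)phenyl member has a benzene ring there, bonded through one ring carbon, with a trifluoromethyl group meta to that link. The ethoxycarbonyl member has an ethyl ester there, bonded through its carbonyl carbon.

The rest of each molecule is the same open chain of seven carbons, read in the order C1, C7, C2, C9, C3, C6, C4. It has three conjugated double bonds. C1 is a methylene end and C4 is a methyl end, and H4 is one of the hydrogens on C4.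

In both members H4-C4 breaks and H4-C1 forms. Along the chain, C7-C1 drops to a single bond, C2-C7 rises to a double bond, C9-C2 drops to a single bond, C3-C9 rises to a double bond, C6-C3 drops to a single bond and C4-C6 rises to a double bond.

C2 stands inside the chain, two bonds from C1 and four from C4, so the changed group sits further off from both bonds to H4. Its own atom is one whose two chain bonds swap order in the drawing.

Each product is again a conjugated triene of seven chain carbons, now with C1 as the methyl end and C4 as the methylene end, and with the group still on C2.

The numbers compared are electronic energies at B3LYP-D3(BJ)/def2-SVP; two barriers that lie 1.0 kcal/mol or less apart count as too close to call; the zero of both barriers is the reactant at its lowest located minimum; no structure is optimised anew in the solvent model: the geometries are the gas-phase ones.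

The 3-(trifluoromethyl)phenyl member's barrier stands at 21.8 kcal/mol and the ethoxycarbonyl member's at 20.7 kcal/mol in the gas phase; between the two lies a gap of 1.1 kcal/mol, the ethoxycarbonyl member being the lower.

In a conductor-like polarizable continuum model of acetonitrile the calculation gives 22.2 kcal/mol for the 3-(trifluoromethyl)phenyl member and 21.1 kcal/mol for the ethoxycarbonyl member, a gap of 1.1 kcal/mol with the ethoxycarbonyl member as the lower.

Between the gas phase and the conductor-like model of acetonitrile the two barriers move by +0.4 kcal/mol (the 3-(trifluoromethyl)phenyl member) and +0.4 kcal/mol (the ethoxycarbonyl member); the gap, the ethoxycarbonyl member's barrier less the 3-(trifluoromethyl)phenyl member's, stays at -1.1 kcal/mol: unchanged to the tenth.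

Across 164 counted pairs of 66 reactions in this class, 0.5 kcal/mol is the median size of a barrier's move and 0.1 kcal/mol that of a gap's; eight of ten gaps move by 0.5 kcal/mol or less; the order that is called in the gas phase, in 102 pairs, stands in the conductor-like model of acetonitrile in 95, is turned round in none and is too close to call in 7; this pair is among those counted.

With a further pair of the class in view, the gap in the conductor-like model of acetonitrile is usually found within 0.5 kcal/mol of the gap in the gas phase; against a gap's 0.1 kcal/mol, a barrier's own median move is 0.5 kcal/mol: twice as much or more; how true the continuum model is lies outside these numbers.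

For this pair the gap's move is 0.0 kcal/mol: within the 0.5 kcal/mol that covers eight cases of ten; the ethoxycarbonyl member has the lower barrier in the gas phase and in the conductor-like model of acetonitrile alike: the order holds.

How often such an estimate holds was counted on some computed cases of the class; for further cases it may hold less often.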